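The bonds to be made and broken are named by the labels of `CCC/[CH:8]=[CH:5]/[CH2:1][N+:9](C)(C)[O-:2]>>CCC[C@H:8]([CH:5]=[CH2:1])[O:2][N:9](C)C`: C8-O2 forms and C1-N9 breaks. The step drawn here, read from left to right, is a [2,3]-Meisenheimer rearrangement of an allylic amine oxide. The reactant `CCC/[CH:8]=[CH:5]/[CH2:1][N+:9](C)(C)[O-:2]` is an open-chain amine oxide. N9 is bonded to two methyl groups, to O2 and to C1, and it bears a formal positive charge, while O2 bears a formal negative charge and has no other bond. C1 is a methylene group joined to C5. C5 and C8 share a double bond, drawn trans, and C8 carries one hydrogen and a propyl chain. O2 and C8 are the two ends of a chain of five atoms that runs through N9, C1 and C5. Within that chain, C8-C5 drops to a single bond and C5-C1 rises to a double bond. In the product `[CH2:1]=[CH:5][C@@H:8](CCC)[O:2][N:9](C)C`, neither N9 nor O2 bears a formal charge, O2 links N9 to C8, and C8 is a stereocentre bearing O2, the propyl chain, a hydrogen and a vinyl group whose terminal methylene is C1. B3LYP-D3(BJ)/def2-SVP, gas phase, for energies, geometries and harmonic frequencies alike; in this class one molecule passes through the saddle point, and both barriers count from the reactant at its lowest located minimum. No vibration is ever at rest; what all of them keep at absolute zero is the zero-point energy, and its change enters the barrier. For this step the calculation gives 10.8 kcal/mol in electronic energy and 8.9 kcal/mol with zero-point energy: its correction is -1.9 kcal/mol. Among 91 steps of this class the correction runs from -1.9 kcal/mol to -0.9 kcal/mol in four cases of five, with -1.5 kcal/mol as its median; the step told here lies at the lower end of that range. For a further step of the class: its electronic barrier less 1.5 kcal/mol, margin 0.6 kcal/mol: enough in at least four of five counted steps. 10.8 kcal/mol less 1.5 kcal/mol leaves 9.3 kcal/mol; computed: 8.9 kcal/mol; the gap, 0.4 kcal/mol, lies inside the margin. B3LYP-D3(BJ)/def2-SVP puts this step's electronic barrier too low: on the same geometries ωB97M-V/def2-TZVP gives 19.8 kcal/mol.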